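Let us put the step on the board: `O1C(C=Cc2ccc(c(c21)C(=O)c1c(C=O)c(OC)c(C)[c:1]c1OC[CH:5]=[CH2:9])O)(C)C>>c12C=CC(Oc2c(c(O)cc1)C(c1c2[c:1](c(C)c(c1C=O)OC)[CH2:9][CH:5]CO2)=O)(C)C`. C1 is a ring carbon that carries the unpaired electron. One of its neighbours bears the methyl group, and the other bears the ether oxygen of the allyl chain. That chain runs through a methylene group to C5 and ends at the terminal C9. Beyond the oxygen, the next ring carbon bears the ketone carbonyl that links the two halves of the molecule. The change drawn is a closure of a six-membered ring by an aryl radical onto an allyl group. C9-C1 forms, and C9-C5 drops to a single bond. In the product the unpaired electron sits on C5.

From these structures one would expect a very reactive radical at C1. The forecaster reasoned that turning the pi bond into a sigma bond on the ring carbon would release much energy, and it concluded that the transition state should be early. The forecaster expected the tether to bend at some cost so that C9 could reach the radical orbital. It judged that the methyl group would add little hindrance. It reasoned that freezing the rotations of the allyl chain would add an entropic penalty to the free energy barrier. The forecaster thought the forming bond should be long at an early transition state, and it reasoned that the ring tether should pull the atoms slightly closer than in an open addition.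

On the left of the board we write C9-C5 measuring 1.32 Å at the reactant end. How far apart are the reacting atoms at the saddle point? The calculation yields C9-C1 at 2.32 Å in the transition state, with C9-C5 measuring 1.35 Å in the transition state. The forecast of 2.32 Å for C9-C1 came out right to the printed digit. On the right of the board go C9-C1 measuring 1.51 Å at the product end of the path and C9-C5 measuring 1.48 Å at the path's product end.

How high is the climb? For this we agree that numbers mean gas-phase free energy (low modes after Grimme, 298 K, 1 atm), counted from the path's first minimum. A neural network potential named OrbMol v2 provided energies and geometries. The computation finds a 6.2 kcal/mol barrier. The blind forecast of 9.0 kcal/mol for the barrier turned out 2.8 kcal/mol too high. For the whole step we have a -37.3 kcal/mol reaction energy between the path's two minima. One initial conformer lies behind the barrier. The potential mimics ωB97M-V/def2-TZVPD.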